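`Fc1ccc([C:1]#[N+:5][O-:4])cc1.FC(F)(F)[C:3]#[CH:7]>>Fc1ccc(-[c:1]2[n:5][o:4][cH:7][c:3]2C(F)(F)F)cc1`

`Fc1ccc([C:1]#[N+:5][O-:4])cc1.Br[C:3]#[CH:7]>>Fc1ccc(-[c:1]2[n:5][o:4][cH:7][c:3]2Br)cc1`

The two reactions drawn here belong to one class: read from left to right, each is a 1,3-dipolar cycloaddition of a nitrile oxide to an alkyne.

The single change between the two structures is the group on C3 of the alkyne: the trifluoromethyl member has a trifluoromethyl group there, a carbon carrying three fluorines, and the bromo member has a bromine atom. Everything else is shared. The nitrile oxide is the same molecule in both reactions: a benzene ring with a fluorine on one carbon and the nitrile oxide unit on the opposite ring carbon. That unit is a chain of three atoms, C1, N5 and O4, with C1 bonded to the ring, a triple bond C1-N5, a formal plus charge on N5 and a formal minus charge on O4. The partner in each reaction is a terminal alkyne, with a triple bond C3-C7 and one hydrogen on C7.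

Two bonds form in each reaction, C1-C3 and O4-C7, joining the two ends of the nitrile oxide unit to the two alkyne carbons. No bond breaks as drawn; C1-N5 and C3-C7 are triple on the left and double on the right. The changed group sits directly on a reacting atom: C3 is the alkyne carbon that takes the new bond to C1, and it stands next to C7, the carbon that takes the new bond to O4. Each product is an isoxazole, a five-membered ring running C1, N5, O4, C7, C3, with the fluorophenyl ring on C1 and a hydrogen on C7.

A gap is called only where it is larger than 1.0 kcal/mol; no structure is optimised anew for either level: the geometries are those of B3LYP-D3(BJ)/def2-SVP; for either member a barrier is the height above the separated molecules; all barriers here are electronic energies in the gas phase.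

The barriers at M06-2X/def2-TZVP are 14.0 kcal/mol for the trifluoromethyl member and 18.7 kcal/mol for the bromo member; the gap is 4.7 kcal/mol, and the lower barrier is the trifluoromethyl member's.

At ωB97M-V/def2-TZVP, the trifluoromethyl member has a barrier of 10.5 kcal/mol and the bromo member one of 15.0 kcal/mol, a gap of 4.5 kcal/mol with the trifluoromethyl member as the lower.

The trifluoromethyl member's barrier moves by -3.5 kcal/mol from M06-2X/def2-TZVP to ωB97M-V/def2-TZVP, the bromo member's by -3.7 kcal/mol: the gap (the bromo member's barrier less the trifluoromethyl member's) goes from +4.7 kcal/mol to +4.5 kcal/mol and so moves by 0.2 kcal/mol.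

Over 182 counted pairs, made of 139 reactions of this class, 3.1 kcal/mol is the median size of a barrier's move and 0.2 kcal/mol that of a gap's; eight of ten gaps move by 0.5 kcal/mol or less; 95 of the pairs have a gap that is called at M06-2X/def2-TZVP: at ωB97M-V/def2-TZVP the order is kept in 88 of these, turned round in none and too close to call in 7; this pair is among those counted.

With a further pair of the class in view, the gap at M06-2X/def2-TZVP stands for the gap at ωB97M-V/def2-TZVP, give or take 0.5 kcal/mol in eight cases of ten; the barriers themselves move at least twice as far: 3.1 kcal/mol in the median against 0.2 kcal/mol; the 0.5 kcal/mol comes from the spread of the gaps' moves and says nothing of the error of either level.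

For this pair the gap's move is 0.2 kcal/mol: within the 0.5 kcal/mol that covers eight cases of ten; the pair's order holds: the trifluoromethyl member has the lower barrier at M06-2X/def2-TZVP and at ωB97M-V/def2-TZVP.

How often such an estimate holds was counted on some computed cases of the class; for further cases it may hold less often.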